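`CC[C:2](C)=[N+:4]=[N-:5].N#C[C:6]#[C:7]C#N`

The bonds change inside a ring of five atoms: C2, N4 and N5 from the diazo compound, C6 and C7 from the alkyne. The diazo partner is `CC[C:2](C)=[N+:4]=[N-:5]`. Its carbon C2 carries an ethyl and a methyl group and is drawn with a double bond to N4, which bears the formal positive charge, while the end nitrogen N5 bears the negative one. The other partner is `N#C[C:6]#[C:7]C#N`, a triple bond between C6 and C7 with a cyano group on each end. The product is `CC[C@@:2]1(C)[N:4]=[N:5][C:7](C#N)=[C:6]1C#N`, a five-membered ring with two nitrogens side by side.

Reading the drawings against each other gives the list of changes. C2-C6 forms and N5-C7 forms, and these two new bonds close the ring. C2-N4 drops to a single bond. C6-C7, the triple bond of the alkyne, ends as the double bond of the ring, still with both cyano groups on it. C2 ends with four different neighbours, which is where the stereocentre of the product comes from.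

That leaves questions that the drawings cannot settle. Do the carbon-carbon bond and the nitrogen-carbon bond close at the same pace? Where on the way does the top of the hill lie, and how high is it?

Two conventions are needed for the walk along the path. For the energies, unless something else is named, an energy here is an electronic energy at B3LYP-D3(BJ)/def2-SVP in the gas phase, and a barrier is counted from the complex of the two partners. For the bonds, bond orders are Wiberg bond orders in the IAO basis.

The place to begin looking is the pair of gaps that must close, one at the carbon end of the diazo unit and one at its nitrogen end. In the calculation, at 24% of the stretch of the path in which the bonds change the electronic energy at B3LYP-D3(BJ)/def2-SVP in the gas phase is 6.7 kcal/mol above the complex of the two partners, with C2-C6 at 2.34 Å (bond order 0.21), N5-C7 at 2.46 Å (0.16).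

Where is the summit? On this path the transition state comes at 31% of the stretch of the path in which the bonds change, and judged by how far the bond changes have come, the transition state is early. Its height comes out as a barrier of 7.0 kcal/mol in electronic energy above the complex of the two partners at B3LYP-D3(BJ)/def2-SVP in the gas phase. A single-point energy on the same geometries gives a barrier of 5.9 kcal/mol in electronic energy above the complex of the two partners at ωB97M-V/def2-TZVP//B3LYP-D3(BJ)/def2-SVP in the gas phase.

Beyond the summit the same two contacts are again the thing to watch, along with the energy. Computed for that region, at 48% of the stretch of the path in which the bonds change the electronic energy at B3LYP-D3(BJ)/def2-SVP in the gas phase is 3.7 kcal/mol above the complex of the two partners, with C2-C6 at 2.03 Å (bond order 0.51), N5-C7 at 2.20 Å (0.38).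

What remains is the question of pace between the two ring-closing bonds. The markers for it are these: C2-C6 reaches half of its change at 47% of the stretch of the path in which the bonds change, and N5-C7 reaches half of its change at 63% of that stretch. As for the sequence, along the path N5-C7 lags behind C2-C6.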